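Bonds to keep straight in `O=C(c1cccc(Cl)c1)[N:6]1[CH:2]=[CH:3][CH2:7]1>>O=C(c1cccc(Cl)c1)/[N:6]=[CH:2]/[CH:3]=[CH2:7]`. One bond breaks as drawn, N6-C7, and none forms. Around that break the drawn orders change: N6-C2 rises to a double bond, C3-C7 rises to a double bond, and C2-C3 drops to a single bond. On the left there is a four-membered ring with one nitrogen and three carbons. N6 carries the benzoyl group with its chlorine in the meta position, C2 and C3 are the two alkene carbons, and C7 is the methylene carbon joined to N6 and C3. On the right the ring is gone. The chain now runs from the acyl group through N6, C2 and C3 and ends at C7, a methylene end. The benzoyl group stays on N6 throughout and has no bond on either list of changes.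

As drawn, from left to right, this step is a ring opening of N-acyl-2-azetines to N-acyl-1-azadienes.

Open points for later me. How high is the saddle point between these two structures? From where does that height count? How far does the number move between levels on the same geometries? And where does the step end up?

Energies need a convention. The setting, unless another is named: electronic energy, ωB97M-V/def2-TZVP//B3LYP-D3(BJ)/def2-SVP, the gas phase, with a barrier measured from the reactant at its lowest located minimum.

The climb to the saddle point comes out as a 36.0 kcal/mol barrier in electronic energy above the reactant at its lowest located minimum at ωB97M-V/def2-TZVP//B3LYP-D3(BJ)/def2-SVP in the gas phase.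

One molecule goes in, so there is one species to start from. Still, the end of the path is a starting point of its own. Counted from there, the step has a 36.0 kcal/mol barrier in electronic energy above the minimum at the reactant end of the path at ωB97M-V/def2-TZVP//B3LYP-D3(BJ)/def2-SVP in the gas phase.

Now the levels, with the structures held as they are. With the saddle point and the minima on both sides kept as optimised at B3LYP-D3(BJ)/def2-SVP, the barrier in electronic energy above the reactant at its lowest located minimum in the gas phase comes to 34.4 kcal/mol at B3LYP-D3(BJ)/def2-SVP, 32.5 kcal/mol at B3LYP-D3(BJ)/6-31G(d), 38.7 kcal/mol at PBE0-D3(BJ)/def2-SVP, 37.2 kcal/mol at ωB97X-D/6-311+G(d,p) and 36.0 kcal/mol at ωB97M-V/def2-TZVP.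

Next, each shift, taken against the level the geometries came from. Swapping only the basis set, in electronic energy in the gas phase, the change from B3LYP-D3(BJ)/def2-SVP to B3LYP-D3(BJ)/6-31G(d)//B3LYP-D3(BJ)/def2-SVP lowers the barrier, counted from the reactant at its lowest located minimum, by 1.9 kcal/mol. Swapping only the functional, in electronic energy in the gas phase, the change from B3LYP-D3(BJ)/def2-SVP to PBE0-D3(BJ)/def2-SVP//B3LYP-D3(BJ)/def2-SVP raises the barrier, counted from the reactant at its lowest located minimum, by 4.3 kcal/mol. Swapping both, in electronic energy in the gas phase, the change from B3LYP-D3(BJ)/def2-SVP to ωB97X-D/6-311+G(d,p)//B3LYP-D3(BJ)/def2-SVP raises the barrier, counted from the reactant at its lowest located minimum, by 2.8 kcal/mol.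

Last question, the end of the step.

The step has a reaction energy that comes to -13.3 kcal/mol in electronic energy between the minima at the two ends of the path at B3LYP-D3(BJ)/def2-SVP in the gas phase.

It also has a reaction energy that comes to -11.5 kcal/mol in electronic energy between the minima at the two ends of the path at ωB97M-V/def2-TZVP//B3LYP-D3(BJ)/def2-SVP in the gas phase.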